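Student: What does this ester become, and which bonds does that take?

Tutor: Read the groups off the drawing, `CC[C@@H:6](C)[CH2:5][O:9][CH:7]=[O:2]>>CC[C:6](C)=[CH2:5].[O:9]=[CH:7][OH:2]`: C6 bears a methyl group, an ethyl group and H6, and is joined to the methylene carbon C5; C5 bears O9, and O9 is joined to the formyl carbon C7, whose carbonyl oxygen is O2. The step drawn here, read from left to right, is an ester pyrolysis (syn elimination of an acid from a carboxylic or carbonic ester). The left side is a single molecule, a formate ester with a stereocentre at C6. The right side is two molecules: the alkene `[CH2:5]=[C:6](C)CC`, with C5 as its methylene end, and formic acid `[O:9]=[CH:7][OH:2]`. H6 passes from C6 to O2: H6-O2 forms and H6-C6 breaks. C5-O9 breaks as well. C6-C5 rises to a double bond. O9-C7 rises to a double bond, and C7-O2 drops to a single bond. In the acid, O2 is the hydroxyl oxygen and O9 the carbonyl oxygen. Both levels are run on one set of geometries, from B3LYP-D3(BJ)/def2-SVP; by reaction energy is meant the difference between the separate, relaxed molecules of the two sides; all energies are electronic energies in the gas phase. From B3LYP-D3(BJ)/def2-SVP to B3LYP-D3(BJ)/def2-TZVP this step's reaction energy goes from 17.8 kcal/mol to 12.7 kcal/mol, a shift of -5.1 kcal/mol. Within the class, over 220 counted steps, shifts run from -6.3 kcal/mol to -4.7 kcal/mol in eight cases of ten, with a median of -5.3 kcal/mol; among those counted, this step lies inside that span. Given a further step of the class, the estimate of the reaction energy at B3LYP-D3(BJ)/def2-TZVP is the value at B3LYP-D3(BJ)/def2-SVP less 5.3 kcal/mol, give or take 1.0 kcal/mol (how far that span reaches from its median); the margin is on the shift between the two levels alone, not on how accurate either level is. This step by the rule: 17.8 kcal/mol less 5.3 kcal/mol comes to 12.5 kcal/mol, against 12.7 kcal/mol at B3LYP-D3(BJ)/def2-TZVP, 0.2 kcal/mol away, inside the margin.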